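Bonds to make in `F[C:7]([CH:8]=[CH2:5])=[CH2:4].O=[N+]([O-])/[CH:6]=[CH:9]/C(F)(F)F>>O=[N+]([O-])[C@H:6]1[CH2:5][CH:8]=[C:7](F)[CH2:4][C@@H:9]1C(F)(F)F`: C5-C6 and C4-C9. No bond breaks outright as drawn, but several others have to change. C8-C7 rises to a double bond. C5-C8 drops to a single bond. C7-C4 drops to a single bond. C6-C9 drops to a single bond.

Reading the partners off the drawing: C4 and C5 are the two methylene ends of `[CH2:5]=[CH:8][C:7](=[CH2:4])F`, and the fluorine stands on C7. In `O=[N+]([O-])/[CH:6]=[CH:9]/C(F)(F)F`, the nitro group stands on C6 and the trifluoromethyl group on C9. So C5 ends up bonded to the nitro-bearing carbon and C4 to the carbon with the trifluoromethyl group. The product `O=[N+]([O-])[C@H:6]1[CH2:5][CH:8]=[C:7](F)[CH2:4][C@@H:9]1C(F)(F)F` has a six-membered ring made of C4, C5, C6, C7, C8 and C9, with the new double bond between C7 and C8.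

As drawn, from left to right, this step is a Diels-Alder reaction.

The saddle point and the minima on both sides were optimised at B3LYP-D3(BJ)/def2-SVP. The transition state is exo, with nitro as the reference group, and its reacting atoms form a ring of six atoms. Every other level in these notes is a single point on those geometries. The setting, unless another is named: electronic energy, B3LYP-D3(BJ)/def2-SVP, the gas phase, with a barrier measured from the separated molecules.

Open questions for later me: what does each change of level do to the barrier, and in which direction? How high is the barrier at each level? And what is the reaction energy at each one?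

Shifts come first. To begin with, only the basis set changes. Set against B3LYP-D3(BJ)/def2-SVP, B3LYP-D3(BJ)/6-31G(d)//B3LYP-D3(BJ)/def2-SVP moves the barrier, counted from the separated molecules, by 0.5 kcal/mol: the two values count as about the same; both barriers are in electronic energy in the gas phase. Next basis set: set against B3LYP-D3(BJ)/def2-SVP, B3LYP-D3(BJ)/def2-TZVP//B3LYP-D3(BJ)/def2-SVP raises the barrier, counted from the separated molecules, by 5.3 kcal/mol; both barriers are in electronic energy in the gas phase. Then another functional comes in. Set against B3LYP-D3(BJ)/def2-SVP, PBE0-D3(BJ)/def2-TZVP//B3LYP-D3(BJ)/def2-SVP raises the barrier, counted from the separated molecules, by 2.9 kcal/mol; both barriers are in electronic energy in the gas phase. The third functional comes with two basis sets, so two entries remain. Set against B3LYP-D3(BJ)/def2-SVP, ωB97X-D/6-311+G(d,p)//B3LYP-D3(BJ)/def2-SVP raises the barrier, counted from the separated molecules, by 6.8 kcal/mol; both barriers are in electronic energy in the gas phase. The remaining entry: set against B3LYP-D3(BJ)/def2-SVP, ωB97X-D/def2-TZVP//B3LYP-D3(BJ)/def2-SVP raises the barrier, counted from the separated molecules, by 9.0 kcal/mol; both barriers are in electronic energy in the gas phase.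

Now the barriers themselves, in the same order of levels: the barrier in electronic energy above the separated molecules in the gas phase, always with the saddle point and the minima on both sides as optimised at B3LYP-D3(BJ)/def2-SVP, comes to 5.1 kcal/mol at B3LYP-D3(BJ)/def2-SVP, 4.6 kcal/mol at B3LYP-D3(BJ)/6-31G(d), 10.4 kcal/mol at B3LYP-D3(BJ)/def2-TZVP, 8.0 kcal/mol at PBE0-D3(BJ)/def2-TZVP, 11.9 kcal/mol at ωB97X-D/6-311+G(d,p) and 14.1 kcal/mol at ωB97X-D/def2-TZVP.

On to the two ends of the path, in the same order again. The calculation starts with a reaction energy of -53.4 kcal/mol at B3LYP-D3(BJ)/def2-SVP in the gas phase, in electronic energy, between the separate, relaxed molecules of the two sides. Next comes a reaction energy of -53.0 kcal/mol at B3LYP-D3(BJ)/6-31G(d)//B3LYP-D3(BJ)/def2-SVP in the gas phase, in electronic energy, between the separate, relaxed molecules of the two sides. The entry after that is a reaction energy of -44.2 kcal/mol at B3LYP-D3(BJ)/def2-TZVP//B3LYP-D3(BJ)/def2-SVP in the gas phase, in electronic energy, between the separate, relaxed molecules of the two sides. With the second functional, the calculation has a reaction energy of -55.8 kcal/mol at PBE0-D3(BJ)/def2-TZVP//B3LYP-D3(BJ)/def2-SVP in the gas phase, in electronic energy, between the separate, relaxed molecules of the two sides. The third functional opens with a reaction energy of -55.2 kcal/mol at ωB97X-D/6-311+G(d,p)//B3LYP-D3(BJ)/def2-SVP in the gas phase, in electronic energy, between the separate, relaxed molecules of the two sides. The list closes with a reaction energy of -52.5 kcal/mol at ωB97X-D/def2-TZVP//B3LYP-D3(BJ)/def2-SVP in the gas phase, in electronic energy, between the separate, relaxed molecules of the two sides.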